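`C[C@:9]12[C@@H](C(N)=O)C[C@H:8]([CH:6]=[N:7]1)[N:2]=[N:4]2`

Notes to self on this step. C9 has no hydrogen: it carries a methyl group, N7 and N4, and its fourth neighbour is the ring carbon bearing the primary carboxamide group. C8 carries one hydrogen and is bonded to N2, C6 and a methylene carbon, and that methylene links back to the carboxamide-bearing carbon. So C9 and C8 are bridgeheads joined by three two-atom bridges: N4 with N2, N7 with C6, and the carboxamide-bearing carbon with the methylene carbon. Any two of these bridges make a six-membered ring. The step as drawn: `C[C@:9]12[C@@H](C(N)=O)C[C@H:8]([CH:6]=[N:7]1)[N:2]=[N:4]2>>C[C:9]1=[N:7][CH:6]=[CH:8]C[C@@H]1C(N)=O.[N:2]#[N:4]`.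

Reading across the arrow, C9-N4 breaks and N2-C8 breaks, and the N4-N2 unit leaves as dinitrogen. Those are the two bonds that break, and every other bond that changes joins atoms already bonded in the reactant. C6-N7 drops to a single bond. C9-N7 rises to a double bond, C8-C6 rises to a double bond, and N4-N2 becomes a triple bond. What stays behind is one six-membered ring made of C9, N7, C6, C8, the methylene carbon and the carboxamide-bearing carbon. The methyl group stays on C9, and the carboxamide group stays on its own carbon. C9 and C8 are stereocentres as drawn and are stereocentres no longer in the product, where the carboxamide-bearing carbon is the one stereocentre left. How high is the barrier for losing dinitrogen from this bicycle?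

Energies are electronic, at B3LYP-D3(BJ)/def2-SVP; the barrier is counted from the minimum at the reactant end of the path; each number in a solvent rests on single points at the gas-phase geometries and is set against the gas phase; 0.5 kcal/mol or less counts as about the same. For this loss of dinitrogen the calculation finds a barrier of 8.3 kcal/mol in the gas phase. In acetonitrile the conductor-like model raises the barrier by 1.3 kcal/mol and SMD raises it by 1.7 kcal/mol. In toluene the conductor-like model raises the barrier by 0.7 kcal/mol and SMD raises it by 0.8 kcal/mol. Of the two solvents in the conductor-like model, acetonitrile gives the higher barrier, by 0.6 kcal/mol. The step has one reactant as drawn and two products, the six-membered ring and dinitrogen. The charges are IAO charges. The labelled atoms are the ring atoms C9, C8, C6, N7, N2 and N4 of the drawn reactant: C9-N4 and N2-C8 break, and the bond order changes at C9-N7, N4-N2, C8-C6 and C6-N7. At the transition state the labelled atoms bear about as much charge, signs aside, as at the reactant end of the path. Of every 100 steps computed alike whose labelled atoms bear about as much charge, signs aside, at the transition state, acetonitrile in the conductor-like model lowers the barrier in 51, leaves it about the same in 33 and raises it in 16: this step is one of the 16 with the higher barrier; in SMD acetonitrile raises this step's barrier.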